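`C1CC([B:4](C2CCC2)[CH2:5][C:1]#[N:3])C1`

I start with the bonds: B4-N3 has to form and B4-C5 has to break in `C1CC([B:4](C2CCC2)[CH2:5][C:1]#[N:3])C1>>C1CC([B:4](C2CCC2)[N:3]=[C:1]=[CH2:5])C1`. As drawn, from left to right, this step is a 1,3 shift of boron from carbon to nitrogen in alpha-boryl nitriles. I read the structures next. B4 keeps its two four-membered carbon rings on both sides of the arrow. On the left, C5 is a methylene between B4 and C1, and C1-N3 is a triple bond. On the right, B4 is bonded to N3, C1-N3 is a double bond, and C5-C1 is a double bond with C5 as a methylene end. So boron has to pass from one end of the chain C5-C1-N3 to the other.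

Now I fix my structures. The saddle point and the minima on both sides were optimised at B3LYP-D3(BJ)/def2-SVP in gas phase. Every other level I use is a single point on those geometries. Two questions are open. How high does the saddle point stand above the reactant at each level? And does the product lie under the reactant at each level?

Unless something else is named, an energy here is an electronic energy at B3LYP-D3(BJ)/def2-SVP in the gas phase, and a barrier is counted from the reactant at its lowest located minimum. I begin with the level of the optimisation. The calculation gives a 27.1 kcal/mol barrier at B3LYP-D3(BJ)/def2-SVP in the gas phase, in electronic energy, above the reactant at its lowest located minimum. For the product I get a reaction energy of -5.7 kcal/mol at B3LYP-D3(BJ)/def2-SVP in the gas phase, in electronic energy, between the reactant and the product, each at its lowest located minimum.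

I keep the basis set of the optimisation for the next two levels. What does B3LYP/def2-SVP make of the saddle point? I find a 28.4 kcal/mol barrier at B3LYP/def2-SVP//B3LYP-D3(BJ)/def2-SVP in the gas phase, in electronic energy, above the reactant at its lowest located minimum. Going from B3LYP-D3(BJ)/def2-SVP to B3LYP/def2-SVP//B3LYP-D3(BJ)/def2-SVP, in electronic energy in the gas phase, raises the barrier, counted from the reactant at its lowest located minimum, by 1.3 kcal/mol. The product here comes with a reaction energy of -7.5 kcal/mol at B3LYP/def2-SVP//B3LYP-D3(BJ)/def2-SVP in the gas phase, in electronic energy, between the reactant and the product, each at its lowest located minimum.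

I move on to PBE0-D3(BJ)/def2-SVP. On the same geometries I get a 24.3 kcal/mol barrier at PBE0-D3(BJ)/def2-SVP//B3LYP-D3(BJ)/def2-SVP in the gas phase, in electronic energy, above the reactant at its lowest located minimum. Going from B3LYP-D3(BJ)/def2-SVP to PBE0-D3(BJ)/def2-SVP//B3LYP-D3(BJ)/def2-SVP, in electronic energy in the gas phase, lowers the barrier, counted from the reactant at its lowest located minimum, by 2.8 kcal/mol. For the product I note a reaction energy of -4.9 kcal/mol at PBE0-D3(BJ)/def2-SVP//B3LYP-D3(BJ)/def2-SVP in the gas phase, in electronic energy, between the reactant and the product, each at its lowest located minimum.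

Now I leave that basis set. What about M06-2X/6-311+G(d,p)? On those geometries I arrive at a 26.9 kcal/mol barrier at M06-2X/6-311+G(d,p)//B3LYP-D3(BJ)/def2-SVP in the gas phase, in electronic energy, above the reactant at its lowest located minimum. Going from B3LYP-D3(BJ)/def2-SVP to M06-2X/6-311+G(d,p)//B3LYP-D3(BJ)/def2-SVP, in electronic energy in the gas phase, moves the barrier, counted from the reactant at its lowest located minimum, by 0.2 kcal/mol, which counts as about the same. Does the product lie under the reactant here? The answer is a reaction energy of 1.5 kcal/mol at M06-2X/6-311+G(d,p)//B3LYP-D3(BJ)/def2-SVP in the gas phase, in electronic energy, between the reactant and the product, each at its lowest located minimum.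

One level remains, ωB97X-D/def2-TZVP. On the same geometries I note a reaction energy of 1.0 kcal/mol at ωB97X-D/def2-TZVP//B3LYP-D3(BJ)/def2-SVP in the gas phase, in electronic energy, between the reactant and the product, each at its lowest located minimum. For the saddle point I write down a 29.0 kcal/mol barrier at ωB97X-D/def2-TZVP//B3LYP-D3(BJ)/def2-SVP in the gas phase, in electronic energy, above the reactant at its lowest located minimum. Going from B3LYP-D3(BJ)/def2-SVP to ωB97X-D/def2-TZVP//B3LYP-D3(BJ)/def2-SVP, in electronic energy in the gas phase, raises the barrier, counted from the reactant at its lowest located minimum, by 1.9 kcal/mol.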